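`C(c1ccccc1)[CH2:5][C:2]([N:6]1[CH2:4][C@@H](N(C([CH2:1]1)=O)Cc1cccc(C(F)(F)F)c1)CCc1ccccc1)=[O:3]`

Notes on C2-N6. On the nitrogen end sit the ring methylenes C1 and C4, and on the carbon end sit the carbonyl oxygen O3 and the chain methylene C5. Here is the whole thing: `C(c1ccccc1)[CH2:5][C:2]([N:6]1[CH2:4][C@@H](N(C([CH2:1]1)=O)Cc1cccc(C(F)(F)F)c1)CCc1ccccc1)=[O:3]`. The ring is a piperazinone. C1 leads straight to the ring carbonyl, while C4 leads to the ring methine carrying a phenylethyl arm. The ring amide nitrogen holds a benzyl group with a trifluoromethyl on the aromatic ring. On the acyl side, C5 runs through another methylene to a phenyl ring.

What happens here is a turn about the carbon-nitrogen bond of a tertiary amide. The acyl chain is the part that turns, and the ring waits at the other end of the bond. OrbMol v2 (a neural network potential) supplied energies and coordinates.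

The drawing leaves plenty open, so here are my questions. Which ring carbon keeps O3 company at each end? How do the groups on N6 sit around the carbonyl at the top? Does N6 keep its shape there? What happens to the bonds at C2 along the way? And what does the whole turn cost?

Start with the ring carbons. The side of O3 is held by C1 in the form it leaves and by C4 in the form it reaches. Now follow the torsions, taking C1 and then C4. The torsion O3-C2-N6-C1 runs from about -5° in the form it leaves to 71° in the transition state and to about -170° in the form it reaches. At the transition state the torsion angle O3-C2-N6-C4 comes to -53°; it is about -170° in the form it leaves and about -5° in the form it reaches. At the saddle point both groups on N6 lean toward O3, one on each face of the carbonyl plane. Only one of the two paths over the top was calculated.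

Next come the bonds at C2, starting with the one that turns. In the form it leaves C2-N6 is 1.37 Å, at the transition state 1.44 Å, in the form it reaches 1.37 Å. C2-O3 moves from 1.22 Å through 1.20 Å in the transition state to 1.22 Å. At the saddle point C2-C5 is 1.51 Å; it is 1.52 Å in the form it leaves and 1.51 Å in the form it reaches. The angle sum at N6 reads about 335° at the transition state, against 358° in the form it leaves and 358° in the form it reaches.

Last, the energy bookkeeping. The scale is gas-phase electronic energy, from the first minimum, except where stated. The turn costs an 18.3 kcal/mol barrier in electronic energy. One initial conformer underlies the barrier. The end lies 1.8 kcal/mol above the start in electronic energy. The same profile gives a barrier of 16.5 kcal/mol in electronic energy for the way back. With thermal terms added, the calculation gives 17.8 kcal/mol as the free energy of activation at 298 K and one atmosphere (Grimme's treatment of low modes). In free energy at 298 K the end lies at 1.4 kcal/mol against the start. OrbMol v2 approximates ωB97M-V/def2-TZVPD.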